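The structures as drawn already place the groups: in `FC(F)(F)[C:7]([CH:3]=[C:6]=[O:10])=[O:2].C[C:1](C(F)F)=[O:9]>>C[C@@:1]1(C(F)F)[O:2][C:7](C(F)(F)F)=[CH:3][C:6](=[O:10])[O:9]1` the trifluoromethyl group sits on C7, which bears O2 and is joined through C3 to C6 of the ketene. The ketone `C[C:1](=[O:9])C(F)F` brings O9 and C1, and C1 bears a methyl group and a difluoromethyl group. The new bonds are O2-C1 and C6-O9, and they close the product `C[C@:1]1(C(F)F)[O:9][C:6](=[O:10])[CH:3]=[C:7](C(F)(F)F)[O:2]1`, which carries a six-membered ring. In the same step C7-C3 gains double-bond character, while O2-C7, C3-C6 and C1-O9 each drop to a single bond. The phenoxy member starts from `[O:10]=[C:6]=[CH:3][C:7](=[O:2])Oc1ccccc1`, with a phenoxy group on C7. C7 forms no new bond itself; it stands next to O2, an atom that gains one.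

The forecaster reasoned that O9 would be the nucleophilic end and C6 the electrophilic end. It reasoned that the trifluoromethyl group would pull the empty orbital of the conjugated ketene system downward. The phenoxy group should raise that orbital by feeding its oxygen lone pair into C7-O2 and should leave C6 less electrophilic. The forecaster expected the trifluoromethyl member to have the lower barrier, and it guessed a definite size for the gap.

Energies are given in electronic energy at ωB97M-V/def2-TZVP//B3LYP-D3(BJ)/def2-SVP in the gas phase, unless something else is named, and a barrier is counted from the separated molecules. On the order of the two members, the blind forecast that the trifluoromethyl member would have the lower barrier holds: the barrier in electronic energy above the separated molecules at ωB97M-V/def2-TZVP//B3LYP-D3(BJ)/def2-SVP in the gas phase for the trifluoromethyl member, 3.8 kcal/mol, is lower than that for the phenoxy member, 5.3 kcal/mol. The blind forecast of 3.0 kcal/mol for the gap by which the trifluoromethyl member would lie below the other, both barriers taken in electronic energy above the separated molecules at ωB97M-V/def2-TZVP//B3LYP-D3(BJ)/def2-SVP in the gas phase, came out 1.5 kcal/mol too large, which counts as a hit. In the calculation, the barrier in electronic energy above the separated molecules at ωB97M-V/def2-TZVP//B3LYP-D3(BJ)/def2-SVP in the gas phase of the trifluoromethyl member lies 1.5 kcal/mol below that of the phenoxy member.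

For the transition states, the bond orders are of Wiberg's kind, in the IAO basis, at B3LYP-D3(BJ)/def2-SVP. The transition state is early in both members. The group on C7 stands next to O2. The next bond to ask about is O2-C1. The share of its change in bond order that O2-C1 has made at the transition state of the phenoxy member, 24%, is larger than that at the transition state of the trifluoromethyl member, 16%. The other forming bond is C6-O9. C6-O9 stands at 29% of its change in bond order at the transition state of the trifluoromethyl member, and C6-O9 stands at 34% of its change in bond order at the transition state of the phenoxy member. For the pair of bonds, the mean share of their change in bond order that the two forming bonds have made at the transition state of the phenoxy member, 29%, is larger than that at the transition state of the trifluoromethyl member, 22%. How evenly do the two bonds change? The synchronicity at the transition state of the trifluoromethyl member, 0.70, is smaller than that at the transition state of the phenoxy member, 0.83.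

At the end of the step, the reaction energy in electronic energy between the separate, relaxed molecules of the two sides at ωB97M-V/def2-TZVP//B3LYP-D3(BJ)/def2-SVP in the gas phase for the trifluoromethyl member, -28.9 kcal/mol, is lower than that for the phenoxy member, -18.8 kcal/mol. For the same two transition states, the barrier in electronic energy above the separated molecules at B3LYP-D3(BJ)/def2-SVP in the gas phase for the trifluoromethyl member, -2.5 kcal/mol, is lower than that for the phenoxy member, -0.2 kcal/mol.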